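`FC(F)c1cccc[c:5]1[N+:4]#[C-:2]`

The bond to make is C5-C2 and the bond to break is C5-N4, in this step: `FC(F)c1cccc[c:5]1[N+:4]#[C-:2]>>FC(F)c1cccc[c:5]1[C:2]#[N:4]`. The step drawn here, read from left to right, is a rearrangement of an isocyanide to a nitrile.

Start with the reactant. It is a benzene ring with two substituents on neighbouring ring carbons, and the other four ring carbons each carry a hydrogen. One of the substituted carbons is C5, which holds the isocyano group. The ring carbon next to C5 holds the difluoromethyl group, a single carbon with two fluorines and one hydrogen.

Now the isocyano group, atom by atom. The ring is attached through nitrogen: C5 is bonded to N4, N4 is triple-bonded to C2, and C2 is the terminal atom, with no other partner. The formal charges as drawn are plus on N4 and minus on C2.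

Both bonds that change share C5, so C5 is the one ring atom involved. It keeps its two ring neighbours and exchanges N4 for C2 as its third partner. One molecule goes in and one comes out, with the same atoms on both sides, so the two structures are isomers. The six-membered ring, the difluoromethyl group and the triple bond between the two atoms of the group appear on both sides as drawn.

What is new in the product is the bond C5-C2, which puts a cyano group on the ring. C2 now bears C5 and the triple bond to N4, N4 is the terminal atom, and both formal charges are gone.

Both barriers count from the reactant at its lowest located minimum, at B3LYP-D3(BJ)/def2-SVP in the gas phase, with geometries and harmonic frequencies of that level; in this class one molecule passes through the saddle point. The energy that vibrations keep at absolute zero, the zero-point energy, differs between starting point and saddle point: that difference is added. This reaction's barrier: 41.8 kcal/mol in electronic energy, 40.2 kcal/mol with zero-point energy; the correction is -1.6 kcal/mol. Over 192 counted reactions of the class: a median of -1.6 kcal/mol, -1.8 kcal/mol to -1.6 kcal/mol for four in five. For a further reaction of the class: its electronic barrier less 1.6 kcal/mol, margin 0.2 kcal/mol: enough in at least four of five counted reactions. 41.8 kcal/mol less 1.6 kcal/mol leaves 40.2 kcal/mol; computed: 40.2 kcal/mol; the gap, 0.0 kcal/mol, lies inside the margin.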